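`[OH-:3].C#C[CH2:9][N+:5](C)(C)C`

The bond O3-C9 has to be made and the bond C9-N5 has to be broken in the reaction `[OH-:3].C#C[CH2:9][N+:5](C)(C)C>>C#C[CH2:9][OH:3].C[N:5](C)C`. O3 is the oxygen of the anion `[OH-:3]`, which carries a formal negative charge. C9 is the methylene carbon of the cation `C#C[CH2:9][N+:5](C)(C)C`: it is bonded to one carbon of the carbon-carbon triple bond, to two hydrogens and to N5. N5 carries three methyl groups besides C9 and bears the formal positive charge. On the product side, C9 bears O3 in the alcohol `C#C[CH2:9][OH:3]`, and N5 is neutral in the amine `C[N:5](C)C`, still with its three methyl groups. C9 is the atom shared by the two bonds that change, and O3 and N5 are bonded to each other on neither side of the arrow. The triple bond is drawn unchanged on both sides, the two hydrogens stay on C9, and O3 keeps its hydrogen. The formal charges of the two reactants cancel, and both products are neutral.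

The step drawn here, read from left to right, is a bimolecular nucleophilic substitution at an onium salt by an anion.

The discussion here keeps to this one step and to these two bonds. The questions open for it concern the place and the height of the transition state, and each is taken up where the path arrives at it. The account runs in one direction, from the reactant end to the product end. Energies are given in electronic energy at B3LYP-D3(BJ)/ma-def2-SVP (with p functions on hydrogen) in a conductor-like polarizable continuum model of acetonitrile and a barrier is counted from the complex of the two partners, unless something else is named; the geometries were optimised in that medium too. Bond orders are Wiberg bond orders in the IAO basis. Along the path the bonds change in one stage.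

The two bonds to look at from the reactant end are O3-C9 and C9-N5. The point at 26% of the stretch of the path in which the bonds change has an electronic energy at B3LYP-D3(BJ)/ma-def2-SVP (with p functions on hydrogen) in a conductor-like polarizable continuum model of acetonitrile of 19.9 kcal/mol above the complex of the two partners, with 2.24 Å for O3-C9 (bond order 0.21), 1.86 Å for C9-N5 (0.60).

Where does the transition state lie? The transition state is reached at 40% of the stretch of the path in which the bonds change.

How high does it stand? The calculation gives a 21.8 kcal/mol barrier above the complex of the two partners, in electronic energy at B3LYP-D3(BJ)/ma-def2-SVP (with p functions on hydrogen) in a conductor-like polarizable continuum model of acetonitrile. Beside it stands a 25.1 kcal/mol barrier above the complex of the two partners, in electronic energy at ωB97M-V/def2-TZVP//B3LYP-D3(BJ)/ma-def2-SVP (with p functions on hydrogen) in a conductor-like polarizable continuum model of acetonitrile.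

Is the transition state early, central or late? Early or late is judged here by the bond orders: on average the two forming and breaking bonds have come 41% of their way at the transition state (early under 40%, late over 60%), which makes it central; the place on the way, in per cent of the stretch, is a second measure.

Beyond the transition state, the atom to look at is C9, which stands between O3 and N5. The point at 72% of the stretch of the path in which the bonds change has an electronic energy at B3LYP-D3(BJ)/ma-def2-SVP (with p functions on hydrogen) in a conductor-like polarizable continuum model of acetonitrile of 11.0 kcal/mol above the complex of the two partners, with 1.78 Å for O3-C9 (bond order 0.69), 2.29 Å for C9-N5 (0.15). From the point at 72% of that stretch the energy has 25.8 kcal/mol yet to fall to the minimum at the product end of the path. The step has a reaction energy of -14.8 kcal/mol between the minima at the two ends of the path, in electronic energy at B3LYP-D3(BJ)/ma-def2-SVP (with p functions on hydrogen) in a conductor-like polarizable continuum model of acetonitrile.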